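`CO/[C:1](=[CH:7]\COC[CH:8]=[CH2:2])[CH:4]=[CH2:3]`

Question: for the open-chain ether drawn below, which bonds change, where does the transition state lie, and how high is the barrier?

The methoxy group sits on C1, which is double-bonded to C7 and single-bonded to C4. C4 carries a double bond to the terminal carbon C3. C7 carries a chain of methylene, ether oxygen and methylene, and that chain ends at C8, which is double-bonded to the terminal carbon C2. The step as drawn is `CO/[C:1](=[CH:7]\COC[CH:8]=[CH2:2])[CH:4]=[CH2:3]>>CO[C:1]1=[CH:4][CH2:3][CH2:2][C@@H:8]2COC[C@@H:7]21`. The step drawn here, read from left to right, is an intramolecular Diels-Alder reaction.

Two bonds form, C7-C8 and C3-C2. The drawn product has a six-membered carbon ring fused to a five-membered ring that holds the ether oxygen. C1-C4 rises to a double bond. C7-C1 drops to a single bond, C4-C3 drops to a single bond and C8-C2 drops to a single bond.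

The forecaster reasoned that the methoxy group would make the diene from C3 to C7 electron-rich and would place the largest orbital coefficient on C7. The forecaster argued that orbital polarization and the tether on C7 would both push C7-C8 to form ahead of C3-C2. It reasoned that an unactivated alkene could not stabilize a zwitterion or a diradical, so the path should run in one stage. The forecaster thought that the tether would not lower the electronic barrier that an unactivated alkene would demand. The forecaster judged both partners unactivated (mistakenly for the diene, which the methoxy group activates) and the ring closure moderately exothermic, and it expected a central transition state.

For the energies that follow, unless something else is named, barriers are counted from the minimum at the reactant end of the path and given in electronic energy, in the gas phase, at B3LYP-D3(BJ)/def2-SVP. Bond orders are Wiberg bond orders in the IAO basis.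

Where does the transition state lie? The transition state lies at 43% of the stretch of the path in which the bonds change. The bonds to look at are C7-C8 and C3-C2, and in the calculation the point at 43% of the stretch of the path in which the bonds change has an electronic energy at B3LYP-D3(BJ)/def2-SVP in the gas phase of 17.6 kcal/mol above the minimum at the reactant end of the path, with 2.30 Å for C7-C8 (bond order 0.30), 2.26 Å for C3-C2 (0.35).

How far has each forming bond come at that saddle point? At the transition state, C3-C2 and C7-C8 are about equally far along. On the sequence of the forming bonds, the blind forecast that C7-C8 would change before C3-C2 along the path has the numbers leaning against it: they put C3-C2 slightly ahead, though not by enough on every measure for a firm call. For the position of the saddle point, the blind forecast that the transition state would be central does not hold: at the transition state the two forming bonds stand, on average, at 32% of their change in bond order; under 40% counts as early and over 60% as late, so it is early; the per cent of the stretch measures something else, the place on the way. The blind forecast that the path would run in one stage holds: the path runs in one stage.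

How high is the barrier? The calculation gives a 23.0 kcal/mol barrier at ωB97M-V/def2-TZVP//B3LYP-D3(BJ)/def2-SVP in the gas phase, in electronic energy, above the minimum at the reactant end of the path. The climb along the path itself comes out as a 17.6 kcal/mol barrier at B3LYP-D3(BJ)/def2-SVP in the gas phase, in electronic energy, above the minimum at the reactant end of the path. The blind forecast of 24.0 kcal/mol for the barrier in electronic energy above the minimum at the reactant end of the path at B3LYP-D3(BJ)/def2-SVP in the gas phase came out 6.4 kcal/mol too high.

Then C7-C8 and C3-C2 are read again, and the point at 97% of the stretch of the path in which the bonds change has an electronic energy at B3LYP-D3(BJ)/def2-SVP in the gas phase of 28.0 kcal/mol below the minimum at the reactant end of the path, with 1.72 Å for C7-C8 (bond order 0.90), 1.63 Å for C3-C2 (0.97). At 97% of that stretch the path is not yet at its end: the energy there lies 16.7 kcal/mol above the minimum at the product end of the path. The step has a -44.7 kcal/mol reaction energy at B3LYP-D3(BJ)/def2-SVP in the gas phase, in electronic energy, between the minima at the two ends of the path.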